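In the step `C[C:2](OC[C:7](N)([OH:4])[CH3:6])=[O:8]>>C[C:2](OC[C:7](N)=[O:4])([OH:8])[CH3:6]`, what becomes of C6-C2, O8-H4, C7-C6 and O4-H4, the bonds to be made and broken?

The steps of one class all share one pattern of changing bonds between the same elements; in this step a carbon-carbon bond forms, a hydrogen-oxygen bond forms, a carbon-carbon bond breaks, a hydrogen-oxygen bond breaks, a carbon-oxygen single bond becomes a double bond and a carbon-oxygen double bond becomes a single bond; the members are steps that start from one molecule, taken from two public data sets and computed anew. Of a structure only the changing bonds, and which of them have an atom in common, decide on membership; 10 non-hydrogen atoms is the largest member's size.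

C6-C2 and O8-H4 form, while C7-C6 and O4-H4 break. C7-O4 rises to a double bond and C2-O8 drops to a single bond. The reactant is an open-chain molecule with an ester group at one end. C2 is the carbonyl carbon of that ester: it carries a methyl group, the double-bonded O8 and the ester oxygen. The ester oxygen is joined through a methylene group to C7. This carbon has four single bonds: to the methylene group, to the amino group, to the hydroxyl oxygen O4 and to the methyl carbon C6. H4 is the hydroxyl hydrogen on O4. At the saddle point, C2, O8, H4, O4, C7 and C6 make up a ring of six atoms. New in the product is a primary amide at C7, which now bears the amino group, the double-bonded O4 and the methylene group. Also new is a hemiketal carbon at C2, which now bears two methyl groups, the hydroxyl group O8-H4 and the ether oxygen.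

In this class one molecule passes through the saddle point; its barriers here are measured from the minimum at the reactant end of the path, at B3LYP-D3(BJ)/def2-SVP, gas phase, on that level's own geometries and harmonic frequencies. To the electronic barrier is added the change in zero-point energy, the energy that a molecule's vibrations keep even at absolute zero. A correction of -3.5 kcal/mol leads from this step's barrier of 65.6 kcal/mol in electronic energy to 62.1 kcal/mol with zero-point energy. In the 162 steps counted for this class the median correction is -3.3 kcal/mol, four in five from -4.6 kcal/mol to -2.2 kcal/mol; this step's correction lies inside that range. An estimate for a further step of the class: its electronic barrier with 3.3 kcal/mol taken off, give or take 1.3 kcal/mol; at least four counted steps in five bear that out. The rule's answer for this step is 62.3 kcal/mol, the calculated barrier 62.1 kcal/mol; they part by 0.2 kcal/mol: inside the margin. On the same geometries the more reliable ωB97M-V/def2-TZVP gives this step an electronic barrier of 72.9 kcal/mol.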